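The forecaster could see the structures, the bonds that change, the level, the medium and the question. It could see no number of the calculation. I write the step down so that I see the same thing: `FC(F)(F)c1cc(COC[C@H](N2CCNCC2)c2cccc([c:5]2[CH:9]=[CH2:4])C=C)cc(c1)C(F)(F)F.C[CH:6]C>>O(C[C@H](N1CCNCC1)c1[c:5]([CH:9][CH2:4][CH:6](C)C)c(C=C)ccc1)Cc1cc(cc(c1)C(F)(F)F)C(F)(F)F`. On the left I have the substrate, a benzene ring with two vinyl groups, and the isopropyl radical. C4 is the methylene end of the vinyl group on ring carbon C5, and C9 is its inner carbon. C6 is the radical carbon of the isopropyl radical. C5 sits between the other vinyl group and a carbon that bears a piperazine ring and an ether arm with two trifluoromethyl groups. On the right C4-C6 forms, C9-C4 turns into a single bond, and C9 bears the radical.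

The drawing shows an attack of a carbon radical at the unsubstituted end of a vinyl arene.

Now the forecaster's reasoning. The forecaster reasoned that a carbon-carbon sigma bond replacing a pi bond would release much energy. It expected the radical at C9 to spread into the ring. It expected an early transition state with a long forming bond. The forecaster judged that the two ortho neighbours of C5 would twist the vinyl group out of the ring plane. It reasoned that this twist should raise the barrier slightly against plain styrene. The forecaster thought that the two methyl groups on C6 would add some cost. It assumed that the trifluoromethyl groups and the amine would matter little. The forecaster reasoned that two species becoming one would lose entropy, and that this loss should add to the electronic barrier. It expected new soft modes to offset part of the loss. The forecaster concluded on one free energy barrier and on one length for C4-C6 at the transition state.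

I turn to the calculation. Numbers mean gas-phase free energy (low modes treated after Grimme, 1 atm and 298 K), measured from the separated molecules. The energies and structures were taken from OrbMol v2, a neural network potential.

I commit to the height. The computation shows a barrier of 17.0 kcal/mol. The blind forecast of 15.0 kcal/mol for the barrier was 2.0 kcal/mol too low. Across the whole step there is a reaction energy of -15.6 kcal/mol, between the separated, relaxed molecules of the two sides. A single initial conformer underlies the barrier.

Now the geometry. I look at the drawn double bond of the vinyl group, and I find a C9-C4 separation of 1.33 Å at the start of the path, C9-C4 at 1.36 Å in the transition state and C9-C4 at 1.49 Å at the path's end. For the link to the ring the optimised structures have C5-C9 of length 1.48 Å at the start of the path, C5-C9 at 1.47 Å at the transition state and C5-C9 at 1.41 Å at the product end. The new bond remains, and I write down both values: C4-C6 at 1.54 Å at the end of the path and C4-C6 at 2.30 Å in the transition state. The guess of 2.31 Å for C4-C6 came out 0.01 Å too long. The potential approximates ωB97M-V/def2-TZVPD. To agree with DFT on like steps, the energy of the separated reactants was raised by four tenths of a kcal/mol.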